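`O=[c:4]1[o:6][c:3](-c2ccc(-c3cc(F)cc(F)c3)o2)[n:5][s:1]1`

The bonds that have to break, C3-O6 and S1-C4, both lie in the five-membered ring on the left of `O=[c:4]1[o:6][c:3](-c2ccc(-c3cc(F)cc(F)c3)o2)[n:5][s:1]1>>O=[C:4]=[O:6].Fc1cc(F)cc(-c2ccc([C:3]#[N+:5][S-:1])o2)c1`. As drawn, from left to right, this step is a loss of carbon dioxide from a 1,3,4-oxathiazol-2-one to a nitrile sulfide.

The ring of the reactant runs from S1 through C4, O6, C3 and N5 and back to S1. C4 is a carbonyl carbon: it carries an oxygen atom outside the ring by a double bond and has single bonds to S1 and O6 within the ring. O6 is the ring oxygen, singly bonded to both C4 and C3. C3 has a double bond to N5 and bears the only substituent of the ring, a furan attached through a carbon next to the furan oxygen. The other carbon next to that oxygen bears a phenyl ring with two fluorine atoms, each meta to the link with the furan and meta to the other fluorine. N5 has a single bond to S1, and S1 has these two ring neighbours, N5 and C4, and no substituent. As drawn, no new bond forms between atoms that were apart; the two breaking bonds divide the ring into two fragments. C4 leaves with O6 and the oxygen outside the ring, and C4-O6 rises to a double bond, giving carbon dioxide. The other fragment is an open chain: C3-N5 is now a triple bond, N5 bears a formal positive charge, and S1, bonded to N5 alone, bears a formal negative charge. C3 keeps the furan with its difluorophenyl group.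

Electronic energies in the gas phase, barriers from the reactant at its lowest located minimum; both levels on geometries from B3LYP-D3(BJ)/def2-SVP. The barrier of this step: 35.6 kcal/mol at B3LYP/def2-SVP; 35.4 kcal/mol at B3LYP-D3(BJ)/def2-SVP; the move, -0.2 kcal/mol. That move has a median of -0.2 kcal/mol in its class (170 steps computed alike) and runs from -0.4 kcal/mol to -0.1 kcal/mol in eight of ten: this step lies inside that span. Between B3LYP/def2-SVP and B3LYP-D3(BJ)/def2-SVP the class's median move is small, -0.2 kcal/mol: on a next step of this class computed alike it is the allowance that counts: 0.2 kcal/mol around the barrier at B3LYP/def2-SVP with the median added, as in eight of ten or more of these steps. On this step itself 35.6 kcal/mol with the median added gives 35.4 kcal/mol, 0.0 kcal/mol from the 35.4 kcal/mol at B3LYP-D3(BJ)/def2-SVP: within that allowance; with nothing added the two barriers lie 0.2 kcal/mol apart; this step is itself among the 170 steps counted. B3LYP-D3(BJ)/def2-SVP puts this step's barrier too low: on the same geometries ωB97M-V/def2-TZVP gives 43.9 kcal/mol.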